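I start with what the drawing tells me. One molecule is `COC(=O)[CH:2]=[N+:3]=[N-:8]`. C2 bears a hydrogen and a methyl ester group, and it is double-bonded to N3. N3 carries the formal positive charge. N8, at the end of the chain, carries the formal negative charge. The other molecule is `COC[CH:7]=[CH2:5]`. C5 is a plain methylene end. C7 bears one hydrogen and a methoxymethyl group.

Now the product, `COC[C@H:7]1[N:8]=[N:3][C@@H:2](C(=O)OC)[CH2:5]1`. I read the ring atom by atom: C7, N8, N3, C2, C5, and back to C7. That is a five-membered ring as drawn. The ester still stands on C2 and the methoxymethyl group on C7, with C5 between them.

Which bonds must change? C2-C5 forms. N8-C7 forms. C2-N3 drops to a single bond. C5-C7 drops to a single bond. The formal charges on N3 and N8 are gone in the product. At the saddle point the reacting atoms form a ring of five atoms, and the ester carbonyl group is s-trans to the C2-N3 bond.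

The saddle point and the minima on both sides were optimised at B3LYP-D3(BJ)/def2-SVP in the gas phase. Every other level is a single point on those structures.

What is open? How high is the barrier at the level of the geometries? What does each other level give for the same saddle point? How far does each one stand from the geometry's own level, and in which direction?

I need a convention before any energy: what follows is electronic energy at B3LYP-D3(BJ)/def2-SVP in the gas phase wherever nothing else is named, with each barrier counted from the separated molecules.

I take the barriers in one go, and keeping the structures of the saddle point and of the minima on both sides as B3LYP-D3(BJ)/def2-SVP gave them, the barrier in electronic energy above the separated molecules in the gas phase is 14.2 kcal/mol at B3LYP-D3(BJ)/def2-SVP, 20.2 kcal/mol at M06-2X/def2-TZVP, 13.7 kcal/mol at PBE0-D3(BJ)/def2-SVP and 20.3 kcal/mol at ωB97X-D/def2-TZVP.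

Next the reaction energies. At the geometry's own level I find a reaction energy in electronic energy between the separate, relaxed molecules of the two sides at B3LYP-D3(BJ)/def2-SVP in the gas phase that comes to -29.5 kcal/mol. The second level yields a reaction energy in electronic energy between the separate, relaxed molecules of the two sides at M06-2X/def2-TZVP//B3LYP-D3(BJ)/def2-SVP in the gas phase that comes to -29.7 kcal/mol. The third comes with a reaction energy in electronic energy between the separate, relaxed molecules of the two sides at PBE0-D3(BJ)/def2-SVP//B3LYP-D3(BJ)/def2-SVP in the gas phase that comes to -37.1 kcal/mol. The fourth has a reaction energy in electronic energy between the separate, relaxed molecules of the two sides at ωB97X-D/def2-TZVP//B3LYP-D3(BJ)/def2-SVP in the gas phase that comes to -31.3 kcal/mol.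

Now the shifts of the barrier, in the same order of levels. To begin, in electronic energy in the gas phase, the change from B3LYP-D3(BJ)/def2-SVP to M06-2X/def2-TZVP//B3LYP-D3(BJ)/def2-SVP raises the barrier, counted from the separated molecules, by 6.0 kcal/mol. Then, in electronic energy in the gas phase, the change from B3LYP-D3(BJ)/def2-SVP to PBE0-D3(BJ)/def2-SVP//B3LYP-D3(BJ)/def2-SVP moves the barrier, counted from the separated molecules, by 0.5 kcal/mol, which counts as about the same. Finally, in electronic energy in the gas phase, the change from B3LYP-D3(BJ)/def2-SVP to ωB97X-D/def2-TZVP//B3LYP-D3(BJ)/def2-SVP raises the barrier, counted from the separated molecules, by 6.1 kcal/mol.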